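In `C[Si](C)(C)O[c:8]1nc[cH:1][n:6][n:7]1.Br[C:5]#[CH:2]>>C[Si](C)(C)O[c:8]1nc[cH:1][c:5](Br)[cH:2]1.[N:6]#[N:7]`, C8 of the six-membered triazine ring bears a trimethylsilyloxy group through its oxygen and C1 bears hydrogen, while in bromoacetylene C5 bears bromine and C2 bears hydrogen. As drawn, from left to right, this step is a Diels-Alder reaction of a triazine or pyridazine with an alkyne in which dinitrogen leaves in the same kinetic step. From the saddle point the path followed at this level leads down to the aromatic ring and dinitrogen and passes the bicyclic adduct's geometry without stopping at a minimum. In the triazine, N7 is bonded to C8, N6 is bonded to C1, and the two nitrogens are bonded to each other. C8 and C1 stand opposite each other in the ring. The other side of the ring runs from C8 through an unlabelled nitrogen and an unlabelled carbon bearing hydrogen to C1. The triple bond of the alkyne joins C5 to C2. C8-C2 and C1-C5 form between the two molecules. C8-N7 and N6-C1 break, and N6 and N7 leave as dinitrogen, `N#N`. The new ring in `C[Si](C)(C)O[c:8]1[cH:2][c:5](Br)[cH:1]cn1` is a pyridine, whose nitrogen is the unlabelled ring nitrogen of the triazine and whose C2 stands between C8 and C5. The geometries come from B3LYP-D3(BJ)/def2-SVP; the barriers, electronic energies in the gas phase, count from the separated molecules. 26.6 kcal/mol at M06-2X/def2-TZVP, 25.8 kcal/mol at ωB97M-V/def2-TZVP: this step's barrier moves by -0.8 kcal/mol between the two. The moves of 296 steps computed alike in its class have the median -0.5 kcal/mol; the middle eight tenths reach from -1.0 kcal/mol to -0.1 kcal/mol: this step lies inside that span. Little comes from the class's median move, -0.5 kcal/mol, so look to the allowance; for a next step computed alike expect the barrier at ωB97M-V/def2-TZVP within 0.5 kcal/mol of its barrier at M06-2X/def2-TZVP plus the class's median: among the steps counted the allowance covered eight of ten or more. Before anything is added, this step's two barriers stand 0.8 kcal/mol apart; the sum with the median is 26.1 kcal/mol, 0.3 kcal/mol the distance left: within the allowance. This step is not among the 296 steps counted.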